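Question: which bonds change in the step `c1cncc([C@@H:7]2C[CH:5]=[CH:8][CH:6]=[CH:3]2)c1>>c1cncc([C:7]2=[CH:3][CH:6]=[CH:8][CH2:5]C2)c1`, and what barrier does the calculation give for it?

C7, the carbon that holds H7 in the reactant, is a saturated stereocentre. Its four substituents are H7, a pyridine ring joined through the carbon meta to the ring nitrogen, a ring methylene group and C3. C5, the carbon that takes up H7, bears one hydrogen, is doubly bonded to C8 and is singly bonded to that same methylene group. That methylene group is the one ring atom without a label, and it stands between C7 and C5. C3, C6 and C8 each bear one hydrogen. The carbocycle of the reactant has six ring atoms and holds two double bonds linked by one single bond.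

The step drawn here, read from left to right, is a [1,5]-sigmatropic hydrogen shift.

C7, C3, C6, C8 and C5 make up a chain of five carbons, with H7 at one end of it in the reactant and at the other end in the product. The H7-C7 bond breaks and the H7-C5 bond forms. C7-C3 rises to a double bond, and C6-C8 rises to a double bond. C3-C6 drops to a single bond, and C8-C5 drops to a single bond. The pyridine ring and the unlabelled methylene group keep their bonds as drawn. In the product `[CH:6]1=[CH:8][CH2:5]C[C:7](c2cccnc2)=[CH:3]1`, C7 bears the pyridine ring on a new ring double bond, and C5 is a new methylene group holding the former H7.

The geometries come from B3LYP-D3(BJ)/def2-SVP; the barriers, electronic energies in the gas phase, count from the reactant at its lowest located minimum.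

At M06-2X/def2-TZVP this step's barrier is 41.1 kcal/mol, at ωB97M-V/def2-TZVP 41.5 kcal/mol: a move by +0.4 kcal/mol.

Eight of ten of the 502 steps of its class computed alike show a move between -0.4 kcal/mol and +1.0 kcal/mol, with a median of +0.2 kcal/mol: this step lies inside that span.

Between M06-2X/def2-TZVP and ωB97M-V/def2-TZVP the class's median move is small, +0.2 kcal/mol: on a next step of this class computed alike it is the allowance that counts: 0.8 kcal/mol around the barrier at M06-2X/def2-TZVP with the median added, as in eight of ten or more of these steps.

For this step the sum is 41.3 kcal/mol and the barrier at ωB97M-V/def2-TZVP 41.5 kcal/mol: 0.2 kcal/mol apart, within the allowance.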